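`C[NH:9][CH3:8].C/[N:1]=[CH:2]/C`

Question: what does exchanging the methyl group on C2 for an amino group do to the barrier and to the transition state of the addition of `C[NH:9][CH3:8]` across the double bond between C2 and N1?

The bonds change in a ring of four atoms, N1, C2, N9 and C8. The amine nitrogen N9 attaches to the imine carbon, where C2-N9 forms. The methyl carbon C8 moves across to the imine nitrogen: C8-N9 breaks and N1-C8 forms. The methyl member is written `C[NH:9][CH3:8].C/[N:1]=[CH:2]/C>>C[N:1]([C@H:2](C)[NH:9]C)[CH3:8]`, and the amino member `C[NH:9][CH3:8].C/[N:1]=[CH:2]/N>>C[N:1]([C@H:2](N)[NH:9]C)[CH3:8]`. The varied group sits directly on C2, an atom that receives a new bond, and next to N1. The amine partner is identical in both members.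

How high is each barrier? How does each bond of the ring stand at the saddle point? Where does the step end?

For what follows, energies are given in electronic energy at ωB97M-V/def2-TZVP//B3LYP-D3(BJ)/def2-SVP in the gas phase, unless something else is named, and a barrier is counted from the complex of the two partners. According to the calculation, going from the methyl member to the amino member raises the barrier in electronic energy above the complex of the two partners at ωB97M-V/def2-TZVP//B3LYP-D3(BJ)/def2-SVP in the gas phase by 6.1 kcal/mol, from 77.2 kcal/mol to 83.3 kcal/mol.

Now the transition states, for which by bond order is meant the Wiberg bond order in the IAO basis, by charge the IAO charge, at B3LYP-D3(BJ)/def2-SVP. The group stands on C2. The bond to ask about at the outset is C2-N9. In the methyl member, at the transition state of the methyl member, C2-N9 is further along than N1-C8, and C2-N9 is further along than C8-N9 at the transition state of the methyl member. In the amino member, C2-N9 is further along than N1-C8 at the transition state of the amino member, and C2-N9 is further along than C8-N9 at the transition state of the amino member. As to the position on the path, the transition state is late in both members.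

Which quantities stay put between the members? The optimised structures show that the two members are about the same in the C2-N9 distance, the C8-N9 distance, the charge on N1, the charge on C8 and the charge on N9, all at the transition state.

The neighbour of C2 in the ring is N1, and its new bond is N1-C8. Here N1-C8 at the transition state of the methyl member, 2.26 Å, is longer than that bond at the transition state of the amino member, 2.22 Å. Within the methyl member, N1-C8 at the transition state of the methyl member, 2.26 Å, is longer than C8-N9, 1.99 Å; within the amino member, C8-N9 at the transition state of the amino member, 2.00 Å, is shorter than N1-C8, 2.22 Å.

What charge sits on the carbon that bears the varied group? On that atom, the charge on C2 at the transition state of the amino member, 0.20 e, is more positive than that at the transition state of the methyl member, 0.13 e.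

Where does the step end? At the product side, the reaction energy in electronic energy between the minima at the two ends of the path at ωB97M-V/def2-TZVP//B3LYP-D3(BJ)/def2-SVP in the gas phase for the methyl member, -10.5 kcal/mol, is lower than that for the amino member, -5.2 kcal/mol.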